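`CC(=O)/[CH:5]=[CH:6]/[CH2:2][O:9][C:8](C)=[CH2:1]`

I start with the bonds. C1-C5 forms. O9-C2 breaks. Those are the two ends of the change in `CC(=O)/[CH:5]=[CH:6]/[CH2:2][O:9][C:8](C)=[CH2:1]`, and the product is `CC(=O)[C@@H:5]([CH2:1][C:8](C)=[O:9])[CH:6]=[CH2:2]`.

Now the bonds in between. C8-O9 rises to a double bond, and the ether oxygen ends as a ketone oxygen. C2-C6 rises to a double bond, which gives the vinyl group of the product. C1-C8 drops to a single bond. C6-C5 drops to a single bond. I walk round the labels: C1, C8, O9, C2, C6, C5. At the saddle point the reacting atoms form a ring of six atoms, and its shape is a chair, with the carbonyl of the acetyl group s-cis to the reacting C6-C5 double bond. C5 carries the acetyl group and becomes a stereocentre.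

The saddle point and the minima on both sides were optimised at B3LYP-D3(BJ)/def2-SVP in the gas phase. Every other level is a single point on those structures. I fix the convention now: unless something else is named, an energy here is an electronic energy at B3LYP-D3(BJ)/def2-SVP in the gas phase, and a barrier is counted from the reactant at its lowest located minimum.

What is open? How high is the barrier at the level of the geometries? What does each other level do to it? What does the dispersion term do?

I take the dispersion term at the start of the list. In the calculation, at B3LYP-D3(BJ)/def2-SVP, in electronic energy, the D3(BJ) dispersion term lowers the barrier, counted from the reactant at its lowest located minimum, by 4.4 kcal/mol.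

Next the basis set, same functional. Set against B3LYP-D3(BJ)/def2-SVP, B3LYP-D3(BJ)/def2-TZVP//B3LYP-D3(BJ)/def2-SVP moves the barrier, counted from the reactant at its lowest located minimum, by 0.8 kcal/mol, which counts as about the same, both in electronic energy in the gas phase.

Next another functional with the small basis set. Set against B3LYP-D3(BJ)/def2-SVP, PBE0-D3(BJ)/def2-SVP//B3LYP-D3(BJ)/def2-SVP raises the barrier, counted from the reactant at its lowest located minimum, by 3.1 kcal/mol, both in electronic energy in the gas phase.

Then the next one by name. Set against B3LYP-D3(BJ)/def2-SVP, M06-2X/6-31G(d)//B3LYP-D3(BJ)/def2-SVP raises the barrier, counted from the reactant at its lowest located minimum, by 5.9 kcal/mol, both in electronic energy in the gas phase.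

Then the final name on my list. Set against B3LYP-D3(BJ)/def2-SVP, ωB97M-V/def2-TZVP//B3LYP-D3(BJ)/def2-SVP raises the barrier, counted from the reactant at its lowest located minimum, by 5.9 kcal/mol, both in electronic energy in the gas phase.

Now the barriers themselves. For the geometry's own level the computed result is a barrier of 27.2 kcal/mol in electronic energy above the reactant at its lowest located minimum at B3LYP-D3(BJ)/def2-SVP in the gas phase. With the dispersion term left out I get a barrier of 31.6 kcal/mol in electronic energy above the reactant at its lowest located minimum at B3LYP/def2-SVP//B3LYP-D3(BJ)/def2-SVP in the gas phase. The triple-zeta single point yields a barrier of 26.4 kcal/mol in electronic energy above the reactant at its lowest located minimum at B3LYP-D3(BJ)/def2-TZVP//B3LYP-D3(BJ)/def2-SVP in the gas phase. The next single point has a barrier of 30.4 kcal/mol in electronic energy above the reactant at its lowest located minimum at PBE0-D3(BJ)/def2-SVP//B3LYP-D3(BJ)/def2-SVP in the gas phase. After that stands a barrier of 33.2 kcal/mol in electronic energy above the reactant at its lowest located minimum at M06-2X/6-31G(d)//B3LYP-D3(BJ)/def2-SVP in the gas phase. The list of barriers closes with a barrier of 33.2 kcal/mol in electronic energy above the reactant at its lowest located minimum at ωB97M-V/def2-TZVP//B3LYP-D3(BJ)/def2-SVP in the gas phase.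

The reaction energies get their own paragraph. How do the two sides compare? The geometry's own level has a reaction energy in electronic energy between the separate, relaxed molecules of the two sides at B3LYP-D3(BJ)/def2-SVP in the gas phase that comes to -18.4 kcal/mol. The other end of my list of levels has a reaction energy in electronic energy between the separate, relaxed molecules of the two sides at ωB97M-V/def2-TZVP//B3LYP-D3(BJ)/def2-SVP in the gas phase that comes to -20.2 kcal/mol.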